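`O[c:1]1o[cH:2][cH:9][cH:5]1`

Which of C1-C2, C1-C5, C5-C9 and C2-C9 have to be made and which have to be broken in `O[c:1]1o[cH:2][cH:9][cH:5]1>>O[C:1]12O[CH:2]1[CH:9]=[CH:5]2`, and what barrier does the step face?

A class here gathers steps in which the same bonds change; in this step a carbon-carbon bond forms, an aromatic carbon-carbon bond becomes a double bond, two aromatic carbon-carbon bonds become single bonds and two aromatic carbon-oxygen bonds become single bonds; its fellow members are steps that start from one molecule, from a public data set, recomputed here. Of a structure only the changing bonds, and which of them have an atom in common, decide on membership; 10 non-hydrogen atoms is the largest member's size.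

The one bond to make is C1-C2. The reactant is a furan ring with a hydroxyl group on it: a five-membered ring of C1, C5, C9, C2 and the ring oxygen, drawn aromatic all the way round. C1 carries the hydroxyl group and no hydrogen, and it is bonded to the ring oxygen and to C5. C2 carries a hydrogen and is bonded to the ring oxygen and to C9. C5 and C9 carry one hydrogen each and form the carbon side of the ring between C1 and C2. In the reactant, C1 and C2 stand two bonds apart, through the ring oxygen. Reactant and product are isomers: no atom enters or leaves. C1-C5 drops to a single bond, C2-C9 drops to a single bond, and C5-C9 rises to a double bond. The new bond C1-C2 divides the old ring into two rings that share it: a three-membered ring of C1, C2 and the oxygen, and a four-membered carbon ring of C1, C2, C9 and C5. C1 now bears the hydroxyl group, the oxygen, C2 and C5; C2 bears its hydrogen, the oxygen, C1 and C9.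

Both barriers count from the minimum at the reactant end of the path, at B3LYP-D3(BJ)/def2-SVP, with geometries and harmonic frequencies of that level, as an ideal gas at 298.15 K and 1 atm; in this class one molecule passes through the saddle point. The Gibbs free energy of activation is the electronic barrier plus the changes in zero-point energy and thermal enthalpy, plus the entropy term, which is minus the temperature times the change in entropy. A correction of -2.9 kcal/mol leads from this step's barrier of 95.9 kcal/mol in electronic energy to 93.0 kcal/mol in free energy. Four in five of 57 counted steps of the class show a correction from -3.5 kcal/mol to -1.8 kcal/mol, median -2.7 kcal/mol; this step's correction lies inside that range. To estimate a further step of this class, take 2.7 kcal/mol off its electronic barrier and expect to be within 0.9 kcal/mol, as for at least four in five counted steps. For this step the median correction gives 93.2 kcal/mol, the computed barrier 93.0 kcal/mol: a gap of 0.2 kcal/mol, inside the margin.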